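In `[CH:9]#[N+:2][NH-:6].C[C:5]#[C:8]c1cc(F)cc(F)c1>>C[c:5]1[cH:9][n:2][nH:6][c:8]1-c1cc(F)cc(F)c1`, two new bonds have to be made, C9-C5 and N6-C8, and none is drawn as breaking outright. On the left, `[CH:9]#[N+:2][NH-:6]` carries C9 with its hydrogen, triply bonded to N2, which bears the formal positive charge, and N6 bears a hydrogen and the formal negative charge. In `C[C:5]#[C:8]c1cc(F)cc(F)c1`, C5 carries a methyl group and C8 a difluorophenyl ring, with C5-C8 drawn triple. On the right, `C[c:5]1[cH:9][n:2][nH:6][c:8]1-c1cc(F)cc(F)c1` holds C5, C9, N2, N6 and C8 in one five-membered ring, with the methyl group still on C5, the difluorophenyl ring still on C8 and a hydrogen still on N6. C9-N2 and C5-C8 are no longer drawn triple there. The step drawn here, read from left to right, is a 1,3-dipolar cycloaddition of a nitrile imine to an alkyne.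

The geometries were found at one level: the saddle point and the minima on both sides were optimised at B3LYP-D3(BJ)/def2-SVP, and every other level enters as a single point on those structures. At the saddle point the reacting atoms form a ring of five atoms. What remains open is a matter of numbers. How far does the barrier of this step differ from level to level, and in which direction? Does each single point stand on the same side of the reference? How large is the reaction energy at each level?

Here the level is B3LYP-D3(BJ)/def2-SVP in the gas phase, energies are told in electronic energy and a barrier is measured from the complex of the two partners, save where something else is named. Two further levels stand beside this reference, and each is taken against it before any barrier is named. For the first, with B3LYP-D3(BJ)/def2-SVP as the reference, M06-2X/def2-TZVP//B3LYP-D3(BJ)/def2-SVP gives a barrier, counted from the complex of the two partners, that is 2.1 kcal/mol higher, in electronic energy in the gas phase. For the second, with B3LYP-D3(BJ)/def2-SVP as the reference, PBE0-D3(BJ)/def2-TZVP//B3LYP-D3(BJ)/def2-SVP moves the barrier, counted from the complex of the two partners, by no more than 0.6 kcal/mol, in electronic energy in the gas phase: the two values count as about the same.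

With the shifts stated, the barriers themselves come next, the reference leading. Level after level on the same structures (the saddle point and the minima on both sides, from B3LYP-D3(BJ)/def2-SVP), the barrier in electronic energy above the complex of the two partners in the gas phase reads 13.6 kcal/mol at B3LYP-D3(BJ)/def2-SVP, 15.7 kcal/mol at M06-2X/def2-TZVP and 13.0 kcal/mol at PBE0-D3(BJ)/def2-TZVP.

The other end of the path remains, the product side of the same step. The reference level gives a reaction energy that comes to -100.4 kcal/mol in electronic energy between the minima at the two ends of the path at B3LYP-D3(BJ)/def2-SVP in the gas phase. Next comes a reaction energy that comes to -100.6 kcal/mol in electronic energy between the minima at the two ends of the path at M06-2X/def2-TZVP//B3LYP-D3(BJ)/def2-SVP in the gas phase. The remaining single point gives a reaction energy that comes to -106.2 kcal/mol in electronic energy between the minima at the two ends of the path at PBE0-D3(BJ)/def2-TZVP//B3LYP-D3(BJ)/def2-SVP in the gas phase.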